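For the step `c1ccc(C/[CH:5]=[CH:8]/[O:9][CH2:4][CH:2]=[CH2:3])cc1>>c1ccc(C[C@@H:5]([CH2:3][CH:2]=[CH2:4])[CH:8]=[O:9])cc1`, where on its path does the saddle point lie, and where does that place the step among others of its class?

C5-C3 forms. O9-C4 breaks. The step drawn here, read from left to right, is a Claisen-type [3,3]-sigmatropic rearrangement of an allyl vinyl or allyl aryl ether, sulfide or amine.

The reactant is an ether whose oxygen, O9, carries two carbon chains. On one side stands the vinyl part: C8 is bonded to O9 and joined by a double bond to C5. On the other side stands the allyl part: C4 is a methylene bonded to O9, C4 is singly bonded to C2, and C2 is joined by a double bond to the terminal methylene C3. The double bond between C5 and C8 is drawn trans.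

Next come the groups at the reacting atoms. C5 bears a benzyl group and one hydrogen, which places the phenyl ring one methylene away from the reacting atoms. C8 bears one hydrogen and O9. The allyl part has no substituent: C2 bears one hydrogen, and C3 and C4 bear two each. The benzyl group is thus the only substituent on the six reacting atoms.

Now the changes, read off the two structures. C5-C3 forms, linking the vinyl part to the terminal carbon of the allyl part. O9-C4 breaks, so the allyl part loses its link to oxygen. C8-O9 rises to a double bond, and C5-C8 drops to a single bond. In the allyl part, C4-C2 rises to a double bond, and C2-C3 drops to a single bond. The allyl part is therefore attached through the opposite end in the product: C3 is now the methylene on C5, and C4 is now the terminal methylene.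

The product is an aldehyde with C8 as its carbonyl carbon. C5 now bears four different groups: the hydrogen, the benzyl group, the aldehyde carbon C8 and the allyl chain through C3. It is a stereocentre, drawn with one configuration. At the saddle point the reacting atoms C5, C8, O9, C4, C2 and C3 form a ring of six atoms, a chair.

A bond's progress is the share made of its change in Wiberg bond order from end to end of the path; the energies, electronic, in the gas phase, at B3LYP-D3(BJ)/def2-SVP, count from the minimum at the reactant end of the path. 25.0 kcal/mol is the barrier, -17.3 kcal/mol the reaction energy. The saddle point in numbers: C5-C3 2.36 Å (bond order 0.31) and O9-C4 1.94 Å (bond order 0.42). On the mean the two forming and breaking bonds have come 44% of their way at the saddle point; the 2,117 steps of its class computed alike show a median of 44%, eight of ten between 37% and 54%: this step lies inside that span. Of these steps the half with a reaction energy of -16.3 kcal/mol or under has its saddle points at a median of 41%, the other half at 46%: in this class the bonds have come less far at the saddle points of the more downhill steps; this step is of the more downhill half. Beside two other classes computed alike, from the most downhill on, each with its median reaction energy and the median of how far the bonds have come at its saddle points: a 1,3-dipolar cycloaddition of a nitrile imine to an alkyne, 149 steps: -107.9 kcal/mol, 15%; this step's class, 2,117 steps: -16.3 kcal/mol, 44%; an electrocyclic ring opening of a cyclobutene, 210 steps: -9.5 kcal/mol, 45%. Eight of ten or more of the steps of this step's class keep within 10 points of its median; allow for as much on a next step of the class; less far the more downhill that next step is.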